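`C=C/[CH:4]=[N+:1](/C)[CH2-:3].COC[N:5]=[CH2:7]`

C4-C7 and C3-N5 are the two bonds that have to be made in `C=C/[CH:4]=[N+:1](/C)[CH2-:3].COC[N:5]=[CH2:7]>>C=C[C@H:4]1[N:1](C)[CH2:3][N:5](COC)[CH2:7]1`. Neither partner loses a bond outright, and in the imine `COC[N:5]=[CH2:7]` C7-N5 drops to a single bond, as does C4-N1 in the dipole. The product `C=C[C@@H]1CN(COC)CN1C` holds a five-membered ring. That is the vinyl member, whose dipole is `C=C/[CH:4]=[N+:1](/C)[CH2-:3]`. The acetyl member has the dipole `C/[N+:1]([CH2-:3])=[CH:4]/[C:2](C)=O` and the same imine. The one change is the group on C4, and C4 is itself a reacting atom, one end of the new bond C4-C7.

What does the exchange of vinyl for acetyl do to the barrier? Does its effect stay with C4-C7, or does it reach C3-N5 at the other end of the dipole? And where does each step end?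

The barrier is the place to begin. Here the level is ωB97M-V/def2-TZVP//B3LYP-D3(BJ)/def2-SVP in the gas phase, energies are told in electronic energy and a barrier is measured from the separated molecules, save where something else is named. In the calculation, from the acetyl member to the vinyl member the barrier in electronic energy above the separated molecules at ωB97M-V/def2-TZVP//B3LYP-D3(BJ)/def2-SVP in the gas phase goes down by 3.1 kcal/mol, from 1.4 kcal/mol to -1.7 kcal/mol.

Now the transition states themselves. The one of the vinyl member is endo; the one of the acetyl member is endo, with its carbonyl group turned s-cis to the reacting C4-N1 double bond beside it. The question of how far each bond has come needs a measure. By bond order is meant the Wiberg bond order in the IAO basis, at B3LYP-D3(BJ)/def2-SVP. For the position on the path as a whole, the transition state is early in both members.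

How far has C4-C7, the bond at the substituted atom, come? The share of its change in bond order that C4-C7 has made at the transition state of the acetyl member, 25%, is smaller than that at the transition state of the vinyl member, 31%. And C3-N5, at the other end of the dipole? The share of its change in bond order that C3-N5 has made at the transition state of the acetyl member, 41%, is larger than that at the transition state of the vinyl member, 28%. What of the two forming bonds taken as a pair? The mean share of their change in bond order that the two forming bonds have made at the transition state of the acetyl member, 33%, and that at the transition state of the vinyl member, 30%, are about the same. Within each member, how do the two bonds stand against each other? At the transition state of the acetyl member, C3-N5 is further along than C4-C7, while at the transition state of the vinyl member, C4-C7 and C3-N5 are about equally far along. How evenly do they change? The synchronicity at the transition state of the acetyl member, 0.75, is smaller than that at the transition state of the vinyl member, 0.95.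

What does the end of the path show? The reaction energy in electronic energy between the separate, relaxed molecules of the two sides at ωB97M-V/def2-TZVP//B3LYP-D3(BJ)/def2-SVP in the gas phase for the vinyl member, -61.0 kcal/mol, is lower than that for the acetyl member, -49.0 kcal/mol. For the level of the geometries, the barrier in electronic energy above the separated molecules at B3LYP-D3(BJ)/def2-SVP in the gas phase for the vinyl member, -3.8 kcal/mol, is lower than that for the acetyl member, -2.2 kcal/mol.

Does the share of its change that C3-N5 has made at the transition state go along with the barrier here?

In this pair the lower barrier in electronic energy above the separated molecules at ωB97M-V/def2-TZVP//B3LYP-D3(BJ)/def2-SVP in the gas phase goes with the smaller share of its change in bond order that C3-N5 has made at the transition state.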